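`[H]/N=[C:4](/[N:1](C)[C:7](C)=O)[CH:9](C)C`

Reading the drawing around C4: it bears the isopropyl carbon C9, which carries one hydrogen and two methyl groups; it has a double bond to an imine nitrogen that carries one hydrogen; and it bears N1, which in turn carries a methyl group and the acetyl carbon C7, with C7 bearing the carbonyl oxygen and a methyl group: `[H]/N=[C:4](/[N:1](C)[C:7](C)=O)[CH:9](C)C>>C[C:7](=O)[CH:9](C)C.C[N:1]=[C:4]=N`. In this step, as in every member of its class, a carbon-carbon bond forms, a carbon-carbon bond breaks, a carbon-nitrogen bond breaks and a carbon-nitrogen single bond becomes a double bond; the members are steps that start from one molecule, all from two public data sets and recomputed here. Of a structure only the changing bonds, and which of them have an atom in common, decide on membership; 10 non-hydrogen atoms is the largest member's size.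

Note for later: the reactant is an amidine with an acetyl group on one nitrogen, and N1 is its amidine nitrogen and its amide nitrogen in one atom. C4 and C7 are both attached to N1, and each has a double bond to a heteroatom. C9 and C7 have no bond between them in the reactant; the atoms form the chain C9, C4, N1, C7, with C4 and N1 as the inner pair. Now the changes: C9-C7 forms and joins the two ends of that chain. C9-C4 breaks. N1-C7 breaks. N1-C4 rises to a double bond. At the saddle point the reacting atoms C4, N1, C7 and C9 form a ring of four atoms. The one molecule ends as two. One is the ketone `C[C:7](=O)[CH:9](C)C`: new in it is the bond between the carbonyl carbon C7 and the isopropyl carbon C9, and C7 now bears oxygen, a methyl group and C9. The other is the carbodiimide `C[N:1]=[C:4]=N`: C4 now bears two nitrogens, each through a double bond, and N1 now bears its methyl group and C4.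

Both barriers are electronic energies in the gas phase, counted from the minimum at the reactant end of the path, on geometries from B3LYP-D3(BJ)/def2-SVP. This step's barrier reads 86.9 kcal/mol at B3LYP-D3(BJ)/def2-SVP and 92.7 kcal/mol at ωB97M-V/def2-TZVP, a move by +5.8 kcal/mol. Among the 162 steps of its class computed alike the median move is +2.0 kcal/mol; between -2.4 kcal/mol and +4.5 kcal/mol lie eight of ten: this step lies over the upper end of that span. The class's median move, +2.0 kcal/mol, is smaller than the allowance, so it is the allowance that counts; the barrier at ωB97M-V/def2-TZVP of a next step computed alike is estimated by its barrier at B3LYP-D3(BJ)/def2-SVP with the class's median added, give or take 4.4 kcal/mol: eight of ten or more of the counted steps lay inside. Left as it stands, this step's 86.9 kcal/mol at B3LYP-D3(BJ)/def2-SVP lies 5.8 kcal/mol from its barrier at ωB97M-V/def2-TZVP; adding the median gives 88.9 kcal/mol and leaves 3.8 kcal/mol: within the allowance; the allowance is the greater distance from the median to an end of the span, so a step past the end nearer the median may still lie within it. This step is one of the 162 steps counted.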